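`C[SiH:3](C)[CH2:1]/[CH:7]=[CH:4]/c1ccc(C#N)cc1>>C[SiH:3](C)[C@H:4](c1ccc(C#N)cc1)[CH:7]=[CH2:1]`

`CC(C)C/[CH:4]=[CH:7]/[CH2:1][SiH:3](C)C>>CC(C)C[C@H:4]([CH:7]=[CH2:1])[SiH:3](C)C`

The two reactions shown share their class: either one, taken from left to right as drawn, is a 1,3-silyl shift of an allylsilane.

The 4-cyanophenyl member and the isobutyl member share a three-carbon chain, C1 joined to C7 and C7 joined to C4, and a dimethylsilyl group with Si3 at its centre and one hydrogen on the silicon. On the left-hand side of each, Si3 is bonded to C1, a methylene carbon at the end of the chain, and the double bond lies between C7 and C4. On the right-hand side of each, Si3 is bonded to C4, and C7 and C1 make up a vinyl group with C1 as its terminal carbon. Si3-C4 is the new bond, and Si3-C1 is lost. C1-C7 rises to a double bond, and C7-C4 drops to a single bond. The one group that differs stands on C4. In the 4-cyanophenyl member it is a benzene ring carrying a cyano group para to C4, and in the isobutyl member it is an isobutyl group attached through its methylene carbon. On both sides the group sits directly on C4, one of the atoms whose bonds change. On the left-hand side C4 is a doubly bonded carbon, and on the right-hand side C4 holds Si3.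

What is compared throughout is the electronic reaction energy in the gas phase; reactants and products keep the structures optimised at B3LYP-D3(BJ)/def2-SVP, at whichever level their energy is computed; two reaction energies within 1.0 kcal/mol of each other are too close to call; otherwise the more negative one is named as the lower; both reaction energies are defined alike: the difference between the reactant and the product, each at its lowest located minimum, with the left-hand side subtracted. Taken at M06-2X/def2-TZVP, the reaction energy is 4.3 kcal/mol in the 4-cyanophenyl member's case and 2.6 kcal/mol in the isobutyl member's; the isobutyl member's reaction energy is the lower of the two, by 1.7 kcal/mol. At ωB97M-V/def2-TZVP the 4-cyanophenyl member shows a reaction energy of 3.6 kcal/mol, the isobutyl member one of 2.6 kcal/mol: too close to call, the difference being 1.0 kcal/mol. Run the isobutyl member's reaction forwards and the 4-cyanophenyl member's backwards, on paper: the energy of that exchange is the isobutyl member's reaction energy less the 4-cyanophenyl member's. Between M06-2X/def2-TZVP and ωB97M-V/def2-TZVP the shifts in reaction energy are -0.7 kcal/mol for the 4-cyanophenyl member, 0.0 kcal/mol for the isobutyl member; the difference between the two changes by 0.7 kcal/mol, from -1.7 kcal/mol to -1.0 kcal/mol. The count for this class covers 245 pairs built from 186 reactions: a reaction energy shifts by 0.5 kcal/mol in the median, a difference by 0.2 kcal/mol (sizes only); eight in ten differences change by 0.6 kcal/mol at most; ranking is possible at M06-2X/def2-TZVP for 123 pairs: at ωB97M-V/def2-TZVP the ranking comes out the same in 99, opposite in none, too close to call in 24; this pair was itself counted. Looking ahead to the next pair of this class, take the difference at ωB97M-V/def2-TZVP to be its value at M06-2X/def2-TZVP: within 0.6 kcal/mol of that value eight times out of ten; in 99 of the 123 ranked pairs the lower member stays the same; for a single reaction energy the median shift is 0.5 kcal/mol, two times the difference's 0.2 kcal/mol or more; the 0.6 kcal/mol reflects how the differences scatter, not how accurate either level is. In this pair the difference changes by 0.7 kcal/mol, outside the rule's 0.6 kcal/mol; the isobutyl member lies lower at M06-2X/def2-TZVP, while at ωB97M-V/def2-TZVP no lower member can be named.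

How often such an estimate holds was counted on some computed cases of the class; for further cases it may hold less often.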